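We begin at the reactant end of the path, with `COC[C@@:3]1(C)[CH2:9][N:8]1[N:6]=O` on the whiteboard and every bond as drawn. The molecule holds a three-membered ring of two carbons and one nitrogen. C3 carries a methyl group and a methoxymethyl group, C9 is a methylene carbon, and N8 bears the nitroso group through N6. Let us write the whole step out: `COC[C@@:3]1(C)[CH2:9][N:8]1[N:6]=O>>COC[C:3](C)=[CH2:9].O=[N+:6]=[N-:8]`. The step drawn here, read from left to right, is a cheletropic loss of nitrous oxide from an N-nitrosoaziridine.

Reading the left side against the right, we see two bonds break, C3-N8 and C9-N8. On the right, C3-C9 rises to a double bond and N8-N6 rises to a double bond, with N6 standing between N8 and the oxygen. So N8 leaves the ring and takes N6 and the oxygen along with it. What we want from the calculation is how the atoms travel from one side to the other, and we need two conventions on the board for that. The level is B3LYP-D3(BJ)/def2-SVP in the gas phase and the energies are given in electronic energy, unless something else is named; a barrier is counted from the minimum at the reactant end of the path. The charges are IAO charges and the bond orders are of Wiberg's kind, in the IAO basis.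

Our eye goes to N8 and its two ring bonds, C3-N8 and C9-N8. In the calculation, at 1% of the stretch of the path in which the bonds change the electronic energy at B3LYP-D3(BJ)/def2-SVP in the gas phase is 11.7 kcal/mol above the minimum at the reactant end of the path, with C3-N8 at 1.53 Å (bond order 0.84), C9-N8 at 1.46 Å (0.95).

Where does the transition state lie? The transition state lies at 51% of the stretch of the path in which the bonds change. How high is the climb to it? The calculation gives a barrier of 21.8 kcal/mol in electronic energy above the minimum at the reactant end of the path at B3LYP-D3(BJ)/def2-SVP in the gas phase. Right beside it stands a barrier of 25.6 kcal/mol in electronic energy above the minimum at the reactant end of the path at ωB97M-V/def2-TZVP//B3LYP-D3(BJ)/def2-SVP in the gas phase.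

How far have the bond changes come there? Judged by how far the bond changes have come at the transition state, 38% on average (under 40% early, over 60% late), the transition state is early; the per cent of the stretch says where it lies on the way, which is another measure. Which of the two ring bonds has come further at that point? At the transition state, C3-N8 is further along than C9-N8. Do C3-N8 and C9-N8 change together, or one after the other? Along the path C9-N8 lags behind C3-N8. In numbers, C3-N8 is half changed at 44% of the stretch of the path in which the bonds change, and C9-N8 is half changed at 72% of that stretch. The path runs in one stage.

We stay with N8 and its two ring bonds as we move on along the path. Next on the path, the calculation has it that at 100% of the stretch of the path in which the bonds change the electronic energy at B3LYP-D3(BJ)/def2-SVP in the gas phase is 3.1 kcal/mol below the minimum at the reactant end of the path, with C3-N8 at 2.62 Å (bond order 0.02), C9-N8 at 2.28 Å (0.08). At 100% of that stretch the path is not yet at its end: the energy there lies 22.6 kcal/mol above the minimum at the product end of the path. The step as a whole comes out with a -25.7 kcal/mol reaction energy in electronic energy between the minima at the two ends of the path at B3LYP-D3(BJ)/def2-SVP in the gas phase.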